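`[CH2:1]=[CH2:9].C/[N:6]=[N+:8](\[O-:5])[NH:4]C`

I start where the forecaster started. The forecaster pictured ethylene threading into the nitrogen framework in a single motion. It reasoned that three electron pairs would reorganise around a cycle of C1, C9, N6, N8 and N4. The forecaster judged that a process of this kind should be costly, since a sigma bond inside the cycle would have to be cut.

Let me fix the names before going on. In this step partner A is `C/[N:6]=[N+:8](\[O-:5])[NH:4]C`, which bears N4, O5, N6 and N8, and partner B is `[CH2:1]=[CH2:9]`, which bears C1 and C9. I read the drawing. C9-N6 forms. C1-N4 forms. N4-N8 breaks. The product is `CNCCN(C)N=O`, an open chain with a nitroso group on the nitrogen that bears a methyl group.

Back to the forecaster's chain of thought. The forecaster thought that the methyl groups would help only weakly. It reasoned that the negatively charged oxygen should make N8 willing to release N4, and that this would push the cleavage along. The forecaster argued that ethylene has no activating group, so it expected neither carbon end to be strongly biased. From that the forecaster inferred that bond making and bond breaking would go hand in hand. It expected C9-N6 to be partly made at the saddle point and N4-N8 to be visibly stretched. It expected a transition state of central position. It also expected a high barrier.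

Now I go through the calculation item by item. I take geometry before anything else.

What does the forming carbon-nitrogen contact look like? The optimised saddle point has C9-N6 measuring 1.70 Å at the transition state. For scale, the path ends with C9-N6 measuring 1.45 Å at the product end of the path. On this distance, the blind forecast of 2.02 Å for C9-N6 at the transition state was 0.32 Å too long.

I note the other new contact too. Here C1-N4 at the transition state, 2.20 Å, is longer than C9-N6, 1.70 Å.

Next the bond that has to go. The path starts with N4-N8 measuring 1.38 Å at the reactant end of the path. At the top I find N4-N8 measuring 1.37 Å at the transition state. The forecast of 1.90 Å for N4-N8 was 0.53 Å too long.

How far has each bond come? I need a convention for that: by bond order is meant the Wiberg bond order in the IAO basis, by charge the IAO charge, at B3LYP-D3(BJ)/def2-SVP. On that scale C9-N6 has made 71% of its change in bond order at the transition state. Then C1-N4 has made 31% of its change in bond order. For the nitrogen-nitrogen bond, N4-N8 has made -4% of its change in bond order. So bond breaking lags behind bond making, against the forecaster's guess that they would go hand in hand. Averaging is done for me: on average the three forming and breaking bonds stand at 33% of their change in bond order. As to where the saddle point sits, the blind forecast that the transition state would be central does not hold: the saddle point is early.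

What about the sequence over the whole path? Along the path C1-N4 lags behind C9-N6. Also, along the path C1-N4 changes before N4-N8. And the path runs in one stage.

Now the cost. One convention before any energy: what follows is electronic energy at ωB97M-V/def2-TZVP on geometries from B3LYP-D3(BJ)/def2-SVP in the gas phase wherever nothing else is named, with each barrier counted from the separated molecules. I look at the split into parts on the geometry level. The 36.7 kcal/mol of electronic energy to distort partner A, the 17.8 kcal/mol of electronic energy to distort partner B and the electronic interaction energy of -20.2 kcal/mol between them add up to the barrier of 34.3 kcal/mol in electronic energy above the separated molecules at B3LYP-D3(BJ)/def2-SVP in the gas phase.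

Then the number I was heading for. The climb comes out as a 40.3 kcal/mol barrier in electronic energy above the separated molecules at ωB97M-V/def2-TZVP//B3LYP-D3(BJ)/def2-SVP in the gas phase. Set against this value, the blind forecast of 38.0 kcal/mol for the barrier in electronic energy above the separated molecules at ωB97M-V/def2-TZVP//B3LYP-D3(BJ)/def2-SVP in the gas phase was 2.3 kcal/mol too low.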